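The groups on and next to the reacting atoms can be read straight from the drawn reaction, `[CH:6]#[N+:7][CH2-:9].CS/[CH:3]=[CH:2]/C>>CS[C@H:3]1[CH2:9][N:7]=[CH:6][C@@H:2]1C`. The step drawn here, read from left to right, is a 1,3-dipolar cycloaddition of a nitrile ylide to an alkene. In the ylide, C6 is a terminal carbon that bears one hydrogen and is tied to N7 by a triple bond. N7 carries the formal positive charge and bears no hydrogen. Its other neighbour is C9, a methylene end that carries the formal negative charge. The ylide thus has two carbon ends, C6 and C9, with N7 between them. The alkene has its double bond between C2 and C3. C3 bears one hydrogen and a methylthio group, attached through sulfur, while C2 bears one hydrogen and a methyl group. These two substituents stand trans across the double bond as drawn, so the two alkene carbons are differently substituted. The labels fix how the ends pair up: C6, the end that bears one hydrogen, meets C2, the carbon with the methyl group, and C9, the methylene end, meets C3, the carbon with sulfur. Two bonds form in this step, C6-C2 and C9-C3, and C2-C3 drops to a single bond. The product contains a new five-membered ring of four carbons and one nitrogen, with a carbon-nitrogen double bond in the ring and no formal charge on any atom. C3 now bears the methylthio group and C2 the methyl group, and both are drawn as stereocentres. Counted from the separated molecules: electronic energies, gas phase, geometries from B3LYP-D3(BJ)/def2-SVP throughout. The barrier of this step: 5.0 kcal/mol at B3LYP-D3(BJ)/def2-SVP; 7.3 kcal/mol at ωB97M-V/def2-TZVP; the move, +2.3 kcal/mol. In its class, 104 steps computed alike, the same change comes to +2.7 kcal/mol in the median and to between +2.2 kcal/mol and +3.2 kcal/mol in eight of ten: this step lies inside that span. The barrier at B3LYP-D3(BJ)/def2-SVP with the class's median added came within 0.5 kcal/mol of the barrier at ωB97M-V/def2-TZVP in eight of ten or more of these steps: allow for as much on a next step of the class. On this step itself 5.0 kcal/mol with the median added gives 7.7 kcal/mol, 0.4 kcal/mol from the 7.3 kcal/mol at ωB97M-V/def2-TZVP: within that allowance; without the median added the miss is 2.3 kcal/mol; this step is itself among the 104 steps counted.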